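Start with what is on the page. In `[H]/N=C\[CH2:5][OH:9]`, C5 carries two hydrogens and the hydroxyl oxygen O9, and right next to C5 sits an imine carbon whose nitrogen bears a hydrogen. In `C[N:4]=[CH2:8]`, N4 carries a methyl group and is double-bonded to C8, a plain methylene end with two hydrogens and nothing else on it.

Now the other side of the arrow. The products are `[H]/N=C\[CH:5]=[O:9]`, an aldehyde with its imine group untouched, and `C[NH:4][CH3:8]`, dimethylamine. An alcohol has handed two hydrogens to an imine. H9 leaves the oxygen and H5 leaves the carbon: H9-O9 breaks and H5-C5 breaks, while C8-H9 forms and N4-H5 forms. C5-O9 rises to a double bond, and C8-N4 drops to a single bond. At the saddle point the reacting atoms H9, O9, C5, H5, N4 and C8 form a ring of six atoms.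

As a chemist planning around this step, I want two answers. How high is the barrier to this exchange of hydrogens, and what does the exchange give back or cost overall? And how much do those numbers depend on the level they are quoted at?

The saddle point and the minima on both sides were optimised at B3LYP-D3(BJ)/def2-SVP, and every further level here is a single point on those geometries. Barriers are counted from the separated molecules; unless something else is named they are given in electronic energy, in the gas phase, at B3LYP-D3(BJ)/def2-SVP. For the exchange as drawn, the calculation gives a 30.9 kcal/mol barrier in electronic energy above the separated molecules at B3LYP-D3(BJ)/def2-SVP in the gas phase. Between the two sides it finds a reaction energy of -6.3 kcal/mol in electronic energy between the separate, relaxed molecules of the two sides at B3LYP-D3(BJ)/def2-SVP in the gas phase.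

Next in line is B3LYP/def2-SVP, the same name without the dispersion term. The step now costs a 35.6 kcal/mol barrier in electronic energy above the separated molecules at B3LYP/def2-SVP//B3LYP-D3(BJ)/def2-SVP in the gas phase. The overall balance comes out as a reaction energy of -6.3 kcal/mol in electronic energy between the separate, relaxed molecules of the two sides at B3LYP/def2-SVP//B3LYP-D3(BJ)/def2-SVP in the gas phase. What does the dispersion term itself do to the barrier? At B3LYP-D3(BJ)/def2-SVP, in electronic energy, the D3(BJ) dispersion term lowers the barrier, counted from the separated molecules, by 4.7 kcal/mol.

One more single point remains, with another functional and another basis set. It puts the step at a 42.3 kcal/mol barrier in electronic energy above the separated molecules at M06-2X/def2-TZVP//B3LYP-D3(BJ)/def2-SVP in the gas phase. For the two sides it yields a reaction energy of -2.7 kcal/mol in electronic energy between the separate, relaxed molecules of the two sides at M06-2X/def2-TZVP//B3LYP-D3(BJ)/def2-SVP in the gas phase. Set against B3LYP-D3(BJ)/def2-SVP, M06-2X/def2-TZVP//B3LYP-D3(BJ)/def2-SVP raises the barrier, counted from the separated molecules, by 11.4 kcal/mol, both in electronic energy in the gas phase.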